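Read the two reactants as drawn: `C[CH:4]([CH:2]=[O:5])[C:7](N)=O` and `C#[CH:6]`. In the first, C4 is the middle carbon. It carries a methyl group, the aldehyde group made of C2 and O5, and the primary amide group whose carbonyl carbon is C7. The second reactant is the plain alkyne, with H6 on its carbon C6. The products are `C#[C:6][C:7](N)=O` and `C/[CH:4]=[CH:2]\[OH:5]`. Setting the two sides next to each other, two bonds form and two break. C7-C6 forms and O5-H6 forms. H6-C6 breaks and C4-C7 breaks. In the drawn structures C2-O5 drops to a single bond, and C2-C4 rises to a double bond. The amide group changes hands from C4 to C6, the hydrogen changes hands from C6 to O5, and the reacting atoms O5, C2, C4, C7, C6 and H6 close a ring of six atoms at the transition state.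

What would one expect with no computer at hand? The forecaster reasoned that two sigma bonds have to break with no catalyst to help, one of them a strong bond from hydrogen to an alkyne carbon. It thought that C6 would be poorly placed to hold both H6 and C7 at once, and that the barrier should therefore be high. The forecaster judged that the acyl character of C7 would ease this somewhat. The forecaster pictured the hydrogen going to O5 so as to make C6 nucleophilic enough to attack C7. It reasoned that O5 is a weak base and H6 a weak acid, so that H6 should sit close to O5 at the saddle point. The forecaster expected C7-C6 to be long there, since it thought C7 would be shared between C4 and C6. By bond-order progress it expected O5-H6 to be the further along of the two forming bonds.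

The RGD1 data set gives the saddle point and the energies: electronic energies at B3LYP-D3/TZVP in the gas phase, each side as the set optimised it, each molecule on its own. Ours, on the set's geometries, are the bond orders (Wiberg, IAO basis) and the IAO charges, at B3LYP-D3(BJ)/def2-SVP. The set assigned the saddle point to this reaction with a trained classifier, and it reports no path followed from it at a DFT level.

The optimised saddle point has lengths of 1.93 Å for C7-C6 and 1.50 Å for O5-H6 and 1.16 Å for H6-C6 and 2.45 Å for C4-C7 at the transition state. For the new carbon-carbon bond, the forecast of 2.05 Å for C7-C6 came out 0.12 Å too long, which counts as a hit. The forecast of 1.15 Å for O5-H6 came out 0.35 Å too short. How far has each bond come in bond order? On the forming side, C7-C6 has made 43% of its change in bond order, and O5-H6 has made 24% of its change in bond order. On the breaking side, C4-C7 has made 75% of its change in bond order, and H6-C6 has made 26% of its change in bond order. The two forming bonds side by side: the blind forecast that O5-H6 would be further along than C7-C6 at the transition state does not hold: C7-C6 is further along than O5-H6 at the transition state. For the hydrogen's two bonds, at the transition state, H6-C6 and O5-H6 are about equally far along. Across the ring, the four forming and breaking bonds have made 42% of their change in bond order on average at the transition state, and this is a central transition state.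

Now the energies. The calculation finds a barrier of 65.0 kcal/mol above the separate reactants. As to its height, the blind forecast of 75.0 kcal/mol for the barrier came out 10.0 kcal/mol too high. Comparing the two sides leaves an 11.1 kcal/mol reaction energy. The way back has a 53.9 kcal/mol reverse barrier above the separate products.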